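`C=[C:5]=[C:1](C)[CH3:8].C[N:3]=[C:9]=O`

Notes to self, reading the drawing only. The allene has two methyl groups on C1, and one of these is C8, with H8 among its three hydrogens. C5 is the central allene carbon: it has a double bond to C1 on one side and a double bond to an unsubstituted methylene end on the other. The other molecule is methyl isocyanate: N3 bears a methyl group and a double bond to C9, and C9 also bears a double bond to oxygen. Neither C5 nor C9 carries a hydrogen. The step as drawn: `C=[C:5]=[C:1](C)[CH3:8].C[N:3]=[C:9]=O>>C=[C:5]([C:9](=O)[NH:3]C)[C:1](C)=[CH2:8]`.

Steps of two public data sets, computed anew, with the same pattern of forming, breaking and order-changing bonds between the same elements make up its class.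

Two molecules go in and one comes out, with every atom of both reactants kept. Two bonds form: C9-C5 joins the central allene carbon to the isocyanate carbon, and N3-H8 puts the hydrogen on nitrogen. One bond breaks: C8-H8, on the methyl carbon of the allene. Three bonds change order as drawn: C1-C5 drops to a single bond, C1-C8 rises to a double bond, and N3-C9 drops to a single bond. At the saddle point the reacting atoms form a ring of six atoms, going round as C1, C8, H8, N3, C9, C5. Outside that ring stand the remaining methyl group on C1, the methylene end on C5, the methyl group on N3 and the oxygen on C9. New in the product are an amide, with N3 bearing the former H8 and its methyl group, and a methylene end at C8, which gives a pair of carbon-carbon double bonds on the neighbouring carbons C1 and C5.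

Both barriers are electronic energies in the gas phase, counted from the separated molecules, on geometries from B3LYP-D3(BJ)/def2-SVP. From M06-2X/def2-TZVP to ωB97M-V/def2-TZVP this step's barrier goes from 36.6 kcal/mol to 34.5 kcal/mol: by -2.1 kcal/mol. Eight of ten of the 52 steps of its class computed alike show a move between +0.3 kcal/mol and +2.1 kcal/mol, with a median of +1.4 kcal/mol: this step lies under the lower end of that span. In eight of ten or more of these steps the class's median, added to the barrier at M06-2X/def2-TZVP, gave the barrier at ωB97M-V/def2-TZVP to within 1.1 kcal/mol: on a next step of the class computed alike allow for that much. For this step the sum is 38.0 kcal/mol and the barrier at ωB97M-V/def2-TZVP 34.5 kcal/mol: 3.5 kcal/mol apart, outside the allowance; taken as it is, the barrier at M06-2X/def2-TZVP misses that at ωB97M-V/def2-TZVP by 2.1 kcal/mol; this step is itself among the 52 steps counted.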